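The question is which bonds change in the step `c1c(cc2OCCc2c1)-c1c(c(N(C(c2nc3CCNCc3s2)=O)C[CH:4]=[CH2:5])[c:9]cc1)C#N>>c12c(CCO1)ccc(-c1cc[c:9]3[C@H:4]([CH2:5])CN(C(c4sc5CNCCc5n4)=O)c3c1C#N)c2`, what they look like at the saddle point, and how high the barrier is.

C9 is the aryl carbon with the open valence. One of its two ring neighbours carries the amide nitrogen. The next ring carbon beyond that neighbour bears the cyano group. The nitrogen also bears an acyl group and the allyl group, whose methylene carbon is joined to C4. C4 is the inner carbon of the double bond, and C5 is its terminal carbon.

The change drawn is an attack of an aryl radical on an allyl group that makes a five-membered ring.

C4-C9 is the new bond, and it forms between the aryl carbon and the inner alkene carbon. C5-C4 becomes single, and in the product C5 carries the open valence. No bond is drawn as breaking.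

The allyl group has C5-C4 at 1.32 Å at the reactant end of the path. How far apart are C4 and C9 at the transition state, and how much has C5-C4 stretched there? The computation yields C4-C9 of length 2.30 Å in the transition state, alongside a C5-C4 distance of 1.35 Å at the saddle.

How high is the climb to this structure? Before any energy, note that barriers count from the minimum at the start of the path, as gas-phase electronic energy. Both geometries and energies rest on OrbMol v2, a neural network potential. For this step the answer is a barrier that comes to 2.3 kcal/mol. One initial conformer stands behind the barrier.

What do the two bonds look like in the product, and where does the step finish in energy? The new ring carries C4-C9 at 1.52 Å at the path's end, alongside a C5-C4 distance of 1.48 Å at the product end. The whole step has a reaction energy of -33.8 kcal/mol from start to end of the path. The potential was fitted to ωB97M-V in def2-TZVPD.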